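How high is the barrier of the step below, and what does "the barrier" stand for when one saddle point can be quoted in several ways? Start with the groups on the reacting atoms. In `[CH:4]#[N+:7][NH-:9]`, N7 carries the formal positive charge and stands between C4 and N9, and each of those two end atoms bears one hydrogen, with the formal negative charge on N9. In `CC(=O)N(C)C[C:5]#[CH:8]`, C8 is a terminal carbon with one hydrogen. C5 bears a methylene group, and that methylene leads to an amide nitrogen with a methyl and an acetyl group on it. The reaction as drawn is `[CH:4]#[N+:7][NH-:9].CC(=O)N(C)C[C:5]#[CH:8]>>CC(=O)N(C)C[c:5]1[cH:4][n:7][nH:9][cH:8]1`. As drawn, from left to right, this step is a 1,3-dipolar cycloaddition of a nitrile imine to an alkyne. C4-C5 and N9-C8 are the bonds that form, and the transition state holds a ring of five atoms.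

From the structures one would expect a reactive dipole, since its end atoms carry only hydrogens. The forecaster reasoned that the cost should lie in bending both linear partners toward the ring. It thought that the saturated carbon would insulate the amide from the triple bond and leave only a weak inductive pull. The forecaster judged that putting the dipole carbon on the substituted alkyne carbon should cost some energy. For the reaction energy, the forecaster reasoned that two pi bonds would be traded for two sigma bonds. It expected a further gain from the aromatic ring of the product.

Now the calculation. Throughout, energies are given in electronic energy at ωB97M-V/def2-TZVP//B3LYP-D3(BJ)/def2-SVP in the gas phase and a barrier is counted from the separated molecules, unless something else is named. The climb to the saddle point comes to a barrier of 8.1 kcal/mol at ωB97M-V/def2-TZVP//B3LYP-D3(BJ)/def2-SVP in the gas phase, in electronic energy, above the separated molecules. The blind forecast of 12.0 kcal/mol for the barrier in electronic energy above the separated molecules at ωB97M-V/def2-TZVP//B3LYP-D3(BJ)/def2-SVP in the gas phase lies 3.9 kcal/mol over the calculated value.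

Zero-point energy is the vibrational energy that a molecule keeps even in its lowest state. With that term included, the saddle point has a barrier of 9.2 kcal/mol at ωB97M-V/def2-TZVP//B3LYP-D3(BJ)/def2-SVP in the gas phase, in electronic energy with zero-point energy, above the separated molecules. Enthalpy brings a barrier of 8.7 kcal/mol at ωB97M-V/def2-TZVP//B3LYP-D3(BJ)/def2-SVP in the gas phase, in enthalpy, above the separated molecules. The step to free energy brings a barrier of 20.3 kcal/mol at ωB97M-V/def2-TZVP//B3LYP-D3(BJ)/def2-SVP in the gas phase, in free energy (harmonic, 1 atm), above the separated molecules. A separate treatment of the low modes gives a barrier of 20.9 kcal/mol at ωB97M-V/def2-TZVP//B3LYP-D3(BJ)/def2-SVP in the gas phase, in free energy (low modes after Grimme, 1 atm), above the separated molecules. The standard state comes next, with a barrier of 18.4 kcal/mol at ωB97M-V/def2-TZVP//B3LYP-D3(BJ)/def2-SVP in the gas phase, in free energy (harmonic, 1 M), above the separated molecules. Both changes applied at once give a barrier of 19.1 kcal/mol at ωB97M-V/def2-TZVP//B3LYP-D3(BJ)/def2-SVP in the gas phase, in free energy (low modes after Grimme, 1 M), above the separated molecules.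

The level of theory is the remaining thing to vary. One set of structures, the saddle point and the minima on both sides as optimised at B3LYP-D3(BJ)/def2-SVP, gives a barrier in electronic energy above the separated molecules in the gas phase of 5.3 kcal/mol at B3LYP-D3(BJ)/def2-SVP, 7.2 kcal/mol at B3LYP-D3(BJ)/def2-TZVP, 6.5 kcal/mol at M06-2X/6-31G(d), 6.1 kcal/mol at PBE0-D3(BJ)/def2-TZVP and 8.1 kcal/mol at ωB97M-V/def2-TZVP. Three of these levels can be set one by one against the level of the geometries. In electronic energy in the gas phase, the change from B3LYP-D3(BJ)/def2-SVP to B3LYP-D3(BJ)/def2-TZVP//B3LYP-D3(BJ)/def2-SVP raises the barrier, counted from the separated molecules, by 1.9 kcal/mol. In electronic energy in the gas phase, the change from B3LYP-D3(BJ)/def2-SVP to M06-2X/6-31G(d)//B3LYP-D3(BJ)/def2-SVP raises the barrier, counted from the separated molecules, by 1.2 kcal/mol. In electronic energy in the gas phase, the change from B3LYP-D3(BJ)/def2-SVP to PBE0-D3(BJ)/def2-TZVP//B3LYP-D3(BJ)/def2-SVP moves the barrier, counted from the separated molecules, by 0.8 kcal/mol: the two values count as about the same.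

The step ends in the ring. The path closes with a -106.8 kcal/mol reaction energy at ωB97M-V/def2-TZVP//B3LYP-D3(BJ)/def2-SVP in the gas phase, in electronic energy, between the minima at the two ends of the path. The geometry's own level has a -103.8 kcal/mol reaction energy at B3LYP-D3(BJ)/def2-SVP in the gas phase, in electronic energy, between the minima at the two ends of the path. The two sides as separate molecules have a -113.2 kcal/mol reaction energy at ωB97M-V/def2-TZVP//B3LYP-D3(BJ)/def2-SVP in the gas phase, in electronic energy, between the separate, relaxed molecules of the two sides. As for the energy of the whole step, the blind forecast of -70.0 kcal/mol for the reaction energy in electronic energy between the separate, relaxed molecules of the two sides at ωB97M-V/def2-TZVP//B3LYP-D3(BJ)/def2-SVP in the gas phase lies 43.2 kcal/mol over the calculated value.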